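`C[C:1]#[N+:4][O-:9].COC(=O)[C:6](F)=[CH2:5]`

Student: When the nitrile oxide adds to the fluoroacrylate, what happens to the bonds along the way, and how high is the hill?

Tutor: Begin with the bonds that have to be made, named by their atoms. C1-C5 forms, and O9-C6 forms. No bond is broken outright. Now look at the two molecules. The one partner is `C[C:1]#[N+:4][O-:9]`, a chain in which C1 carries a methyl group and is triply bonded to N4, and N4 carries O9. N4 has the formal positive charge and O9 the negative one. The other partner is `COC(=O)[C:6](F)=[CH2:5]`, an alkene in which C5 is a methylene end and C6 carries both the fluorine and the ester group. The product is `COC(=O)[C@@:6]1(F)[O:9][N:4]=[C:1](C)[CH2:5]1`. In it C1, N4, O9, C6 and C5 make up a ring of five atoms. C1-N4 drops to a double bond, and C5-C6 drops to a single bond. The methyl group stays on C1, while the fluorine and the ester group stay on C6, which is a stereocentre in the product.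

That leaves things the drawing cannot tell you. Where on the path does the energy reach its top? How long are the two new bonds there? Do they close together or one after the other? And where does the energy end up once the ring is closed?

Two conventions come in here, and then we walk the path. For the energies, unless something else is named, an energy here is an electronic energy at B3LYP-D3(BJ)/def2-SVP in the gas phase, and a barrier is counted from the complex of the two partners. For the bonds, charges are IAO charges and bond orders are Wiberg bond orders in the IAO basis.

Now fix your eyes on the two gaps, the one between C1 and C5 and the one between O9 and C6, at a point near the top of the profile. In the calculation, 24% into the stretch of the path in which the bonds change, the electronic energy at B3LYP-D3(BJ)/def2-SVP in the gas phase stands at 14.5 kcal/mol above the complex of the two partners; C1-C5 is 2.21 Å long (bond order 0.26), O9-C6 is 2.44 Å long (0.14). As for the top itself, the transition state comes at 28% of the stretch of the path in which the bonds change. The reacting atoms there form a ring of five atoms, with the ester carbonyl group s-cis to the reacting C5-C6 double bond. The climb to that saddle point comes out as a 14.6 kcal/mol barrier in electronic energy above the complex of the two partners at B3LYP-D3(BJ)/def2-SVP in the gas phase. On the same geometries, the second method gives a 17.2 kcal/mol barrier in electronic energy above the complex of the two partners at ωB97M-V/def2-TZVP//B3LYP-D3(BJ)/def2-SVP in the gas phase.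

Next comes your question about the sequence of the two closures. The computed bond orders settle it: along the path O9-C6 lags behind C1-C5.

What remains is the product end of the path. Look again at the same two distances, now as ring bonds, and at the energy beside them. At that end, 99% into the stretch of the path in which the bonds change, the electronic energy at B3LYP-D3(BJ)/def2-SVP in the gas phase stands at 33.1 kcal/mol below the complex of the two partners; C1-C5 is 1.51 Å long (bond order 0.99), O9-C6 is 1.53 Å long (0.87).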